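`O=[C:7]1[O:5][NH:4][CH2:1]1`

Four atoms carry every change of this step: C1, N4, O5 and C7, which at the saddle point form a ring of four reacting atoms. In the reactant `O=[C:7]1[O:5][NH:4][CH2:1]1` the methylene carbon C1 is bonded to the carbonyl carbon C7 and to the nitrogen N4; N4 bears one hydrogen and is bonded to O5, and O5 is bonded to C7. The products are `[NH:4]=[CH2:1]` and `O=[C:7]=[O:5]`. To reach them from the drawn reactant, C1-C7 breaks and N4-O5 breaks. The two other bonds among these atoms stay in place: C1-N4 rises to a double bond, and C7-O5 rises to a double bond. One molecule thus gives two fragments, each holding one of the surviving bonds.

The saddle point and the minima on both sides of it were optimised at B3LYP-D3(BJ)/def2-SVP; every other level enters as a single point on those structures. What is open is a matter of numbers. How high is the barrier at each of the four levels? What does each level give for the reaction energy? By how much does each single-point level differ from the level of the geometries?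

On the convention for the energies, barriers are counted from the minimum at the reactant end of the path; unless something else is named they are given in electronic energy, in the gas phase, at B3LYP-D3(BJ)/def2-SVP. For the barriers, with the saddle point and the minima on both sides kept as optimised at B3LYP-D3(BJ)/def2-SVP, the barrier in electronic energy above the minimum at the reactant end of the path in the gas phase comes to 30.5 kcal/mol at B3LYP-D3(BJ)/def2-SVP, 30.9 kcal/mol at B3LYP/def2-SVP, 40.3 kcal/mol at M06-2X/def2-TZVP and 38.2 kcal/mol at ωB97M-V/def2-TZVP.

The reaction energies come in the same order of levels. The level of the geometries yields a -52.7 kcal/mol reaction energy in electronic energy between the minima at the two ends of the path at B3LYP-D3(BJ)/def2-SVP in the gas phase. The same functional with its dispersion term left out has a -53.3 kcal/mol reaction energy in electronic energy between the minima at the two ends of the path at B3LYP/def2-SVP//B3LYP-D3(BJ)/def2-SVP in the gas phase. Next stands a -52.0 kcal/mol reaction energy in electronic energy between the minima at the two ends of the path at M06-2X/def2-TZVP//B3LYP-D3(BJ)/def2-SVP in the gas phase. The fourth level returns a -50.2 kcal/mol reaction energy in electronic energy between the minima at the two ends of the path at ωB97M-V/def2-TZVP//B3LYP-D3(BJ)/def2-SVP in the gas phase.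

There remain the shifts of the barrier against the level of the geometries, again level by level. To begin, in electronic energy in the gas phase, the change from B3LYP-D3(BJ)/def2-SVP to B3LYP/def2-SVP//B3LYP-D3(BJ)/def2-SVP moves the barrier, counted from the minimum at the reactant end of the path, by 0.3 kcal/mol, which counts as about the same. Then, in electronic energy in the gas phase, the change from B3LYP-D3(BJ)/def2-SVP to M06-2X/def2-TZVP//B3LYP-D3(BJ)/def2-SVP raises the barrier, counted from the minimum at the reactant end of the path, by 9.8 kcal/mol. Finally, in electronic energy in the gas phase, the change from B3LYP-D3(BJ)/def2-SVP to ωB97M-V/def2-TZVP//B3LYP-D3(BJ)/def2-SVP raises the barrier, counted from the minimum at the reactant end of the path, by 7.7 kcal/mol.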